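In `O=[C:6]=[CH2:7]`, C6 carries the oxygen of a carbonyl group and is doubly bonded to C7, a methylene end with two hydrogens. In `O=[C:9]=[CH:4]F`, C9 carries a carbonyl oxygen in the same way and is doubly bonded to C4, which bears one hydrogen and the fluorine. Both partners are thus ketenes: C6 and C9 are the central carbons of the cumulated units, each with a double bond on either side, and C7 and C4 are the terminal carbons. The fluorine stands directly on C4, one of the reacting atoms, and the only other groups on the terminal carbons are hydrogens. The reaction as drawn is `O=[C:6]=[CH2:7].O=[C:9]=[CH:4]F>>O=[C:6]1[CH2:7][C:9](=O)[C@@H:4]1F`. Following the labels across the arrow, C7 is joined to C9 in the product and C6 is joined to C4. The terminal carbon of each partner therefore attaches to the central carbon of the other, so the two partners are linked head to tail. Two bonds form, C7-C9 and C6-C4, in the same step. The double bonds that joined the partners' own carbons are the ones given up: C7-C6 drops to a single bond, and C4-C9 drops to a single bond. The carbon-oxygen double bonds stay as drawn, so C6 and C9 remain carbonyl carbons, now each bonded to two ring carbons. C7 keeps both hydrogens and becomes a methylene group between the two carbonyl carbons, and C4 keeps its hydrogen and fluorine and stands between the same two carbonyl carbons. The product `O=[C:6]1[CH2:7][C:9](=O)[CH:4]1F` is a four-membered carbon ring with two ketone groups, separated on each side by one ring carbon. The quantity to ask for is the height of the barrier between the paired partners and this product. Each number in a solvent rests on single points at the gas-phase geometries, in electronic energy at B3LYP-D3(BJ)/def2-SVP, and is set against the gas phase; the barrier is counted from the complex of the two partners; up to 0.5 kcal/mol counts as about the same. For this step the calculation gives a barrier of 9.0 kcal/mol in the gas phase. The conductor-like model lowers the barrier by 7.8 kcal/mol in acetonitrile and lowers it by 4.1 kcal/mol in toluene. SMD lowers the barrier by 8.8 kcal/mol in acetonitrile and lowers it by 4.3 kcal/mol in toluene. Between the conductor-like model and SMD the barrier differs most for acetonitrile: by 1.0 kcal/mol, SMD's being the lower. Charges are IAO charges. The labelled atoms are the carbons C4, C6, C7 and C9 as drawn: C7-C9 and C6-C4 form, C7-C6 drops to a single bond and C4-C9 drops to a single bond. Signs aside, the labelled atoms bear 0.17 e less charge at the transition state than at the reactant end of the path. Of every 100 steps computed alike whose labelled atoms bear over 0.10 e less charge, signs aside, at the transition state, acetonitrile in the conductor-like model lowers the barrier in 31, leaves it about the same in 35 and raises it in 34: this step is one of the 31 with the lower barrier; in SMD acetonitrile lowers this step's barrier.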